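Of the reaction `CC(=O)c1ccc(-[n:6]2[n:4][c:1](C)[o:3][c:5]2=O)cc1>>CC(=O)c1ccc([N-:6][N+:4]#[C:1]C)cc1.O=[C:5]=[O:3]`, which bonds have to be made and broken, and how high is its barrier?

Two bonds have to break, C1-O3 and N6-C5, and no bond forms between atoms that were separate on the left. Two bonds that stay change their order: C1-N4 rises to a triple bond and C5-O3 rises to a double bond. The step drawn here, read from left to right, is a loss of carbon dioxide from a 1,3,4-oxadiazol-2(3H)-one to a nitrile imine.

Let us read the reactant atom by atom. Its central ring has five members, in the sequence N6, N4, C1, O3, C5, and C5 closes the circle back to N6. That ring holds two neighbouring nitrogens, one oxygen and two carbons. C1 carries a methyl group, is drawn with a double bond to N4 and a single bond to O3. C5 is a carbonyl carbon: it carries an oxygen of its own outside the ring, drawn with a double bond, and has single bonds to O3 and N6. N4 carries nothing beyond its two ring neighbours. N6 carries a benzene ring, and at the para position of that benzene ring sits an acetyl group. The methyl group, the benzene ring and the acetyl group appear on the right as they were drawn on the left, and the link between the two nitrogens stays.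

Cutting the five-membered ring at two places leaves two molecules. What is new on the right: N4 bears a formal positive charge, N6 bears a formal negative charge beside its benzene ring, C1 has just its methyl group and N4 as neighbours, and C5 with its two oxygens has left as carbon dioxide.

Counted from the reactant at its lowest located minimum; in this class one molecule passes through the saddle point; all at B3LYP-D3(BJ)/def2-SVP, geometries and harmonic frequencies too, as an ideal gas at 298.15 K and 1 atm. From electronic to Gibbs free energy a barrier adds three changes: zero-point energy, thermal enthalpy, and entropy times minus the temperature. This reaction's barrier: 53.3 kcal/mol in electronic energy, 47.6 kcal/mol in free energy; the correction is -5.7 kcal/mol. By itself the entropy term is -3.0 kcal/mol: on one molecule's way to the saddle point, translation and nearly all rotation stay as they were. Four in five of 83 counted reactions of the class show a correction from -5.7 kcal/mol to -4.2 kcal/mol, median -5.0 kcal/mol; here it lies at the lower end of that range. Taking 5.0 kcal/mol off the electronic barrier of each of these reactions gave the one in free energy to within 0.8 kcal/mol in at least four cases in five: the margin to keep. For this reaction the median correction gives 48.3 kcal/mol, the computed barrier 47.6 kcal/mol: a gap of 0.7 kcal/mol, inside the margin.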